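Student: Here is a step, `[cH:3]1[c:6](C(F)(F)F)ccc[c:8]1Nc1nc(Cl)nc(Nc2ccc(c(Cl)c2)F)n1.[CH3:1]>>n1c(nc(nc1N[C:8]1C=CC=[C:6](C(F)(F)F)[C@@H:3]1[CH3:1])Nc1ccc(F)c(c1)Cl)Cl`; how high is its barrier, and how far apart do C3 and C1 stand at its transition state?

Tutor: The forecaster thought that the methyl radical would attack a ring carbon at a cost to the stability of the ring. It reasoned that the new carbon-carbon sigma bond should still make the step exothermic. It reasoned that the transition state should therefore be early, with the incoming carbon well away from C3.

The forecaster pictured C3 between the amino-bearing C8 and the trifluoromethyl-bearing C6. Addition at C3 would place the unpaired spin on C8, on C6 and on the ring carbon para to C3. The amino lone pair should stabilise that spin, although the triazine ring would compete for it. The trifluoromethyl group should add a little stabilisation and make the ring more receptive to the slightly nucleophilic methyl radical. Both effects should lower the electronic barrier below that of plain benzene. The forecaster reasoned that attack from above the ring plane should spare C3 any serious penalty from its two neighbours.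

The forecaster expected an entropic penalty in the free energy because two separated species combine into one. It reasoned that this penalty should come on top of the electronic barrier. It judged that mild activation should keep C3 and C1 at the distance typical of an early transition state.

Now to the calculation. The change drawn is an addition of a small carbon radical to a carbon of a six-membered aromatic ring. As drawn, C3-C1 forms, and C8-C3 and C6-C3 drop to a single bond. The coordinates and energies stem from OrbMol v2 (a neural network potential). What follows keeps to the setting: gas-phase free energy (298 K, 1 atm, low modes after Grimme), with barriers counted from the separated molecules.

The balance of the whole step is a -5.1 kcal/mol reaction energy between the isolated, relaxed molecules of the two sides. The climb comes out as a 17.5 kcal/mol barrier. The blind guess of 16.5 kcal/mol for the barrier proved 1.0 kcal/mol too low. The path began from one starting conformer.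

Turn next to the geometry. The ring bonds flanking C3 show C8-C3 at 1.39 Å at the reactant end and a C6-C3 distance of 1.39 Å at the path's reactant end. Next come a C8-C3 distance of 1.42 Å at the saddle and a C6-C3 distance of 1.41 Å at the saddle point. Then come a C8-C3 distance of 1.50 Å in the path's last minimum and a C6-C3 distance of 1.51 Å in the path's last minimum.

The new bond comes next, with a C3-C1 distance of 1.55 Å at the product end of the path. The distance you asked about is a C3-C1 distance of 2.21 Å in the transition structure, and the forecast of 2.30 Å for C3-C1 turned out 0.09 Å too long. The potential aims to copy ωB97M-V with def2-TZVPD. A correction fitted to DFT on like steps raised the energy of the separated reactants by four tenths of a kcal/mol.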